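Start with what hangs on the reacting atoms in `CS(=O)(=O)[N:8]=[N+:5]=[N-:2].FC(F)(F)OC[C:4]#[CH:3]>>CS(=O)(=O)[n:8]1[n:5][n:2][cH:3][c:4]1COC(F)(F)F`. N8, at one end of the azide chain, carries a methanesulfonyl group through its sulfur. N2, at the other end, carries no substituent, and N5 stands between them. On the alkyne, C3 is the terminal carbon and holds one hydrogen, while C4 holds a methylene group whose oxygen leads on to a trifluoromethyl group. Joining N8 to C4 and N2 to C3 forms two bonds and closes a five-membered ring, so the substituted carbon ends up next to the nitrogen that bears the sulfonyl group.

As drawn, from left to right, this step is a 1,3-dipolar cycloaddition of an azide to an alkyne.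

The saddle point and the minima on both sides were optimised at B3LYP-D3(BJ)/def2-SVP. Every other level here is a single point on those same structures. As someone who plans syntheses, I have three plain questions. How high is the barrier on the way to these two bonds? How much energy separates the two sides of the reaction? And how far do those two numbers differ from one level to the next?

One convention comes first: unless the sentence names something else, read every energy as electronic energy at B3LYP-D3(BJ)/def2-SVP in the gas phase and every barrier as measured from the separated molecules. The reference for every comparison is an 8.9 kcal/mol barrier at B3LYP-D3(BJ)/def2-SVP in the gas phase, in electronic energy, above the separated molecules. The same structures carry a -70.4 kcal/mol reaction energy at B3LYP-D3(BJ)/def2-SVP in the gas phase, in electronic energy, between the separate, relaxed molecules of the two sides.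

Now the single points, one name after another. The first of them comes to a 16.3 kcal/mol barrier at B3LYP/6-31G(d)//B3LYP-D3(BJ)/def2-SVP in the gas phase, in electronic energy, above the separated molecules. Beside it stands a -62.5 kcal/mol reaction energy at B3LYP/6-31G(d)//B3LYP-D3(BJ)/def2-SVP in the gas phase, in electronic energy, between the separate, relaxed molecules of the two sides. Set against B3LYP-D3(BJ)/def2-SVP, B3LYP/6-31G(d)//B3LYP-D3(BJ)/def2-SVP raises the barrier, counted from the separated molecules, by 7.4 kcal/mol; both barriers are in electronic energy in the gas phase.

The next name keeps that functional and that basis set and adds a dispersion term. Here the calculation arrives at an 8.2 kcal/mol barrier at B3LYP-D3(BJ)/6-31G(d)//B3LYP-D3(BJ)/def2-SVP in the gas phase, in electronic energy, above the separated molecules. The two sides then stand at a -70.6 kcal/mol reaction energy at B3LYP-D3(BJ)/6-31G(d)//B3LYP-D3(BJ)/def2-SVP in the gas phase, in electronic energy, between the separate, relaxed molecules of the two sides. Set against B3LYP-D3(BJ)/def2-SVP, B3LYP-D3(BJ)/6-31G(d)//B3LYP-D3(BJ)/def2-SVP moves the barrier, counted from the separated molecules, by 0.7 kcal/mol: the two values count as about the same; both barriers are in electronic energy in the gas phase.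

Then comes a different functional on the same basis set. This single point yields a 13.4 kcal/mol barrier at M06-2X/6-31G(d)//B3LYP-D3(BJ)/def2-SVP in the gas phase, in electronic energy, above the separated molecules. With it goes a -73.0 kcal/mol reaction energy at M06-2X/6-31G(d)//B3LYP-D3(BJ)/def2-SVP in the gas phase, in electronic energy, between the separate, relaxed molecules of the two sides. Set against B3LYP-D3(BJ)/def2-SVP, M06-2X/6-31G(d)//B3LYP-D3(BJ)/def2-SVP raises the barrier, counted from the separated molecules, by 4.5 kcal/mol; both barriers are in electronic energy in the gas phase.

A third functional closes the series, and it appears with two basis sets. The first pairing yields a 13.7 kcal/mol barrier at ωB97X-D/def2-SVP//B3LYP-D3(BJ)/def2-SVP in the gas phase, in electronic energy, above the separated molecules. Its companion figure is a -76.1 kcal/mol reaction energy at ωB97X-D/def2-SVP//B3LYP-D3(BJ)/def2-SVP in the gas phase, in electronic energy, between the separate, relaxed molecules of the two sides. Set against B3LYP-D3(BJ)/def2-SVP, ωB97X-D/def2-SVP//B3LYP-D3(BJ)/def2-SVP raises the barrier, counted from the separated molecules, by 4.8 kcal/mol; both barriers are in electronic energy in the gas phase.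

The last change touches the basis set alone. The calculation now stands at a 19.9 kcal/mol barrier at ωB97X-D/def2-TZVP//B3LYP-D3(BJ)/def2-SVP in the gas phase, in electronic energy, above the separated molecules. For the two sides it has a -65.7 kcal/mol reaction energy at ωB97X-D/def2-TZVP//B3LYP-D3(BJ)/def2-SVP in the gas phase, in electronic energy, between the separate, relaxed molecules of the two sides. Set against B3LYP-D3(BJ)/def2-SVP, ωB97X-D/def2-TZVP//B3LYP-D3(BJ)/def2-SVP raises the barrier, counted from the separated molecules, by 11.0 kcal/mol; both barriers are in electronic energy in the gas phase.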